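The forecaster thought of one open chain and of the two rings it could close. The step as drawn, with labels on the reacting atoms, is `NC(=O)[C:5](CCC/[CH:3]=[CH:4]/[CH:6]=[CH2:8])=[CH2:2]>>NC(=O)[C@:5]12CCC[C@H:3]1[CH:4]=[CH:6][CH2:8][CH2:2]2`. The step drawn here, read from left to right, is an intramolecular Diels-Alder reaction.

In the chain, C5 bears the amide group and a methylene end, C2, and a tether of three methylene carbons runs from C5 to C3. A run of four carbons, C3, C4, C6 and C8, carries double bonds between C3 and C4 and between C6 and C8, and C8 is a second methylene end. Two bonds form, C8-C2 and C3-C5. C6-C4 rises to a double bond. C8-C6 drops to a single bond, C4-C3 drops to a single bond and C2-C5 drops to a single bond. The product has a ring of five atoms fused to a ring of six atoms, and the amide group stays on a carbon at the fusion.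

The forecaster reasoned that the amide on C5 should lower the empty orbital of the alkene. It reasoned that C5 would carry the alkene's smaller orbital coefficient, and that the unsubstituted end C2 would bond more readily to C8. It judged that substitution at C3 and C5 would delay C3-C5 further. The forecaster argued that the short tether would pull C3 and C5 together, and that this would partly offset the delay. From the structures one would expect C3-C5 to be the longer forming bond and C8-C2 the shorter one. The forecaster concluded that both bonds would still stretch beyond normal single bonds, and that the transition state would be central. The forecaster pictured the barrier as the price of distorting the diene and the tether, with the freezing of the chain's conformations as a further cost.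

The path has a single stage. The optimised saddle point has a C8-C2 distance of 2.08 Å at the transition state, and the forecast of 2.15 Å for C8-C2 proved 0.07 Å too long, which counts as a hit. The other new bond comes in with a C3-C5 distance of 2.43 Å, and the forecast of 2.40 Å for C3-C5 proved 0.03 Å too short, which counts as a hit. For scale, the two bonds of the product have a C8-C2 distance of 1.53 Å at the product end of the path and a C3-C5 distance of 1.56 Å.

Bond orders are Wiberg bond orders in the IAO basis and charges are IAO charges, at B3LYP-D3(BJ)/def2-SVP. At the saddle point the new bonds show a C8-C2 bond order of 0.46 at the transition state and a C3-C5 bond order of 0.26. The four-carbon run from C3 to C8 shows a C4-C3 bond order of 1.53, a C6-C4 bond order of 1.38 and a C8-C6 bond order of 1.44. The alkene bond of the amide-bearing carbon shows a C2-C5 bond order of 1.43. Set against the whole path, C8-C2 stands at 45% of its change in bond order, and C3-C5 stands at 27% of its change in bond order. On average the two forming bonds stand at 36% of their change in bond order. At the transition state, C3-C5 is less advanced than C8-C2. The blind forecast that the transition state would be central does not hold: the saddle point is early.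

The atoms of the new bonds can also be traced through their charges. For the methylene end of the diene run, the calculation assigns a charge of -0.29 e on C8 at the reactant end of the path, then a charge of -0.25 e on C8 at the transition state. For the amide-bearing carbon the pair is a charge of -0.04 e on C5 at the reactant end of the path, then a charge of -0.08 e on C5 at the transition state. The methylene end of the alkene has a charge of -0.24 e on C2 at the reactant end of the path, then a charge of -0.24 e on C2 at the transition state.

Turning to energies, energies are given in free energy (harmonic, 1 M) at PBE0-D3(BJ)/def2-SVP//B3LYP-D3(BJ)/def2-SVP in the gas phase and a barrier is counted from the reactant at its lowest located minimum, unless something else is named. Across the whole step the calculation arrives at a reaction energy that comes to -37.1 kcal/mol in free energy (harmonic, 1 M) between the reactant and the product, each at its lowest located minimum at PBE0-D3(BJ)/def2-SVP//B3LYP-D3(BJ)/def2-SVP in the gas phase. One question about the height of the barrier concerns the medium. Going from the gas phase to the SMD (solvation model based on density) continuum model of toluene at B3LYP-D3(BJ)/def2-SVP, in electronic energy, moves the barrier, counted from the reactant at its lowest located minimum, by 0.5 kcal/mol: the two values count as about the same. Going from the gas phase to the SMD (solvation model based on density) continuum model of acetonitrile at B3LYP-D3(BJ)/def2-SVP, in electronic energy, moves the barrier, counted from the reactant at its lowest located minimum, by 0.6 kcal/mol: the two values count as about the same. The other question concerns the method. Level after level on the same structures (the saddle point and the minima on both sides, from B3LYP-D3(BJ)/def2-SVP), the barrier in free energy (harmonic, 1 M) above the reactant at its lowest located minimum in the gas phase reads 23.7 kcal/mol at B3LYP-D3(BJ)/def2-SVP, 27.8 kcal/mol at M06-2X/6-311+G(d,p), 26.1 kcal/mol at M06-2X/6-31G(d), 29.9 kcal/mol at ωB97X-D/6-311+G(d,p) and 21.3 kcal/mol at PBE0-D3(BJ)/def2-SVP. The blind forecast of 27.0 kcal/mol for the barrier in free energy (harmonic, 1 M) above the reactant at its lowest located minimum at PBE0-D3(BJ)/def2-SVP//B3LYP-D3(BJ)/def2-SVP in the gas phase proved 5.7 kcal/mol too high. For steps of this kind the more reliable ωB97M-V/def2-TZVP puts the reaction energy about 7 kcal/mol higher than PBE0-D3(BJ)/def2-SVP does, which would make it about -30 kcal/mol in free energy for this step.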